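A sceptic starts with what is drawn: `Clc1ccc(/[CH:3]=[S+:2]/[O-:4])cc1.COC[C:6]#[CH:1]>>COC[C:6]1=[CH:1][C@@H:3](c2ccc(Cl)cc2)[S:2][O:4]1`. C3 carries one hydrogen and a para-chlorophenyl group and is double-bonded to S2. S2 bears the formal positive charge and O4, the oxygen on it, the formal negative one. On the alkyne, C6 carries the methoxymethyl group and C1 a hydrogen. Two bonds form, C3-C1 and O4-C6, while C3-S2 drops to a single bond and C1-C6 to a double bond. The product is a ring of five atoms: C1, C3, S2, O4 and C6.

As drawn, from left to right, this step is a 1,3-dipolar cycloaddition of a sulfine (a thiocarbonyl oxide) to an alkyne.

How high is the climb to the saddle point, and what exactly is being counted when that height is quoted? How far does the figure move with the kind of energy, and how far with the method on fixed geometries? Where does the step end?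

A number answers none of this until its terms are fixed. What follows is electronic energy at ωB97M-V/def2-TZVP on geometries from B3LYP-D3(BJ)/def2-SVP in the gas phase wherever nothing else is named, with each barrier counted from the separated molecules. On those terms the calculation gives a 16.6 kcal/mol barrier in electronic energy above the separated molecules at ωB97M-V/def2-TZVP//B3LYP-D3(BJ)/def2-SVP in the gas phase.

What happens once the nuclei are allowed to vibrate? Zero-point energy is the vibrational energy that a molecule retains even at absolute zero. With that term included, the saddle point has a 17.5 kcal/mol barrier in electronic energy with zero-point energy above the separated molecules at ωB97M-V/def2-TZVP//B3LYP-D3(BJ)/def2-SVP in the gas phase. Going from electronic energy to electronic energy with zero-point energy at B3LYP-D3(BJ)/def2-SVP in the gas phase moves the barrier, counted from the separated molecules, by 0.9 kcal/mol, which counts as about the same.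

Enthalpy is the next quantity to check, and the computed value is a 17.1 kcal/mol barrier in enthalpy above the separated molecules at ωB97M-V/def2-TZVP//B3LYP-D3(BJ)/def2-SVP in the gas phase. Going from electronic energy to enthalpy at B3LYP-D3(BJ)/def2-SVP in the gas phase moves the barrier, counted from the separated molecules, by 0.5 kcal/mol, which counts as about the same.

Free energy demands two further specifications: the treatment of low modes and the standard state. The harmonic treatment yields a 30.4 kcal/mol barrier in free energy (harmonic, 1 atm) above the separated molecules at ωB97M-V/def2-TZVP//B3LYP-D3(BJ)/def2-SVP in the gas phase. Going from electronic energy to free energy (harmonic, 1 atm) at B3LYP-D3(BJ)/def2-SVP in the gas phase raises the barrier, counted from the separated molecules, by 13.8 kcal/mol.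

Treating the low modes after Grimme gives a 31.3 kcal/mol barrier in free energy (low modes after Grimme, 1 atm) above the separated molecules at ωB97M-V/def2-TZVP//B3LYP-D3(BJ)/def2-SVP in the gas phase. Going from electronic energy to free energy (low modes after Grimme, 1 atm) at B3LYP-D3(BJ)/def2-SVP in the gas phase raises the barrier, counted from the separated molecules, by 14.7 kcal/mol.

What does the standard state do? The harmonic treatment now has a 28.5 kcal/mol barrier in free energy (harmonic, 1 M) above the separated molecules at ωB97M-V/def2-TZVP//B3LYP-D3(BJ)/def2-SVP in the gas phase. Going from electronic energy to free energy (harmonic, 1 M) at B3LYP-D3(BJ)/def2-SVP in the gas phase raises the barrier, counted from the separated molecules, by 11.9 kcal/mol.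

With the low modes after Grimme, the figure is a 29.4 kcal/mol barrier in free energy (low modes after Grimme, 1 M) above the separated molecules at ωB97M-V/def2-TZVP//B3LYP-D3(BJ)/def2-SVP in the gas phase. Going from electronic energy to free energy (low modes after Grimme, 1 M) at B3LYP-D3(BJ)/def2-SVP in the gas phase raises the barrier, counted from the separated molecules, by 12.8 kcal/mol.

One question remains about the barrier: what does the method alone do when the structures stay fixed? With the saddle point and the minima on both sides kept as optimised at B3LYP-D3(BJ)/def2-SVP, the barrier in electronic energy above the separated molecules in the gas phase comes to 7.6 kcal/mol at B3LYP-D3(BJ)/def2-SVP, 7.1 kcal/mol at B3LYP-D3(BJ)/6-31G(d), 13.9 kcal/mol at ωB97X-D/6-311+G(d,p), 11.8 kcal/mol at ωB97X-D/def2-SVP and 16.6 kcal/mol at ωB97M-V/def2-TZVP.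

Each of these can be set against the level that produced the geometries. Going from B3LYP-D3(BJ)/def2-SVP to B3LYP-D3(BJ)/6-31G(d)//B3LYP-D3(BJ)/def2-SVP, in electronic energy in the gas phase, moves the barrier, counted from the separated molecules, by 0.5 kcal/mol, which counts as about the same. Going from B3LYP-D3(BJ)/def2-SVP to ωB97X-D/def2-SVP//B3LYP-D3(BJ)/def2-SVP, in electronic energy in the gas phase, raises the barrier, counted from the separated molecules, by 4.2 kcal/mol. Going from B3LYP-D3(BJ)/def2-SVP to ωB97X-D/6-311+G(d,p)//B3LYP-D3(BJ)/def2-SVP, in electronic energy in the gas phase, raises the barrier, counted from the separated molecules, by 6.3 kcal/mol.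

Where does the step lead once the ring has closed?

The path shows a reaction energy in electronic energy between the minima at the two ends of the path at B3LYP-D3(BJ)/def2-SVP in the gas phase that comes to -57.6 kcal/mol.

The ring closure has a reaction energy in electronic energy between the minima at the two ends of the path at ωB97M-V/def2-TZVP//B3LYP-D3(BJ)/def2-SVP in the gas phase that comes to -50.0 kcal/mol.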